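`COc1ccc(-n2cnc3cc([C:4](CBr)=[O:1])ccc32)cc1.[RuH2:5]<-1<-2(<-[C-]#[O+])<-[NH:6](CC[P]2(C(C)C)C(C)C)CC[P]1(C(C)C)C(C)C`

Start with the organic partner, a bromomethyl ketone on a fused aromatic ring system, with O1 on C4, the carbon that takes up the hydride from ruthenium in your question of what this step costs.

`COc1ccc(-n2cnc3cc([C:4](CBr)=[O:1])ccc32)cc1.[RuH2:5]<-1<-2(<-[C-]#[O+])<-[NH:6](CC[P]2(C(C)C)C(C)C)CC[P]1(C(C)C)C(C)C>>COc1ccc(-n2cnc3cc([C@H:4](CBr)[O-:1])ccc32)cc1.[RuH+:5]<-1<-2(<-[P](C(C)C)(CC[NH:6]1CC[P]2(C(C)C)C(C)C)C(C)C)<-[C-]#[O+]`

The two molecules form one complex at the start. What happens here is the shift of a hydride from a pincer complex of ruthenium to a carbonyl group, as far as the ion pair. Ru5 carries a second hydride besides H5. Both energies and geometries were obtained with the neural network potential OrbMol v2. As drawn, C4-H5 forms while Ru5-H5 breaks, and arrows in the drawing mark ligands that give both electrons of the bond. What else does ruthenium hold? The ligands of Ru5 at the start include carbon monoxide and an amine pincer with two diisopropylphosphino arms.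

The forecaster saw the structures, the type of step, the method and a remark on the start, and no number. The forecaster judged H5 strongly hydridic, with the other hydride on the metal a strong donor and the phosphine arms and the amine adding electron density, while the carbon monoxide withdrew only modestly. It reasoned that C4 was a good acceptor, with the bromomethyl group drawing electrons away and the aryl ring somewhat electron-poor through its fused nitrogen ring. It expected H6 to hydrogen-bond to O1 throughout, polarising the carbonyl and steadying the growing negative charge, and it took the starting minimum for an encounter complex with little organisation left to pay for, hence a low barrier. It weighed the cost of separating charge in the gas phase and of the open site on the metal against a tightly held ion pair, with the alkoxide beside the cationic metal fragment and the bromine-bearing carbon steadying it inductively, and judged the step mildly uphill. From a small barrier and a slightly uphill step it expected a somewhat late saddle point, with C4-H5 well stretched and H5 still nearer the metal in bonding terms, Ru5-H5 having lengthened only modestly.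

How far apart do the moving atoms sit in the calculation? C4-H5 is 1.64 Å at the saddle, and the forecast of 1.50 Å for C4-H5 in the transition structure was 0.14 Å too short. Ru5-H5 measures 1.77 Å at the saddle, and the forecast of 1.84 Å for Ru5-H5 in the transition structure turned out 0.07 Å too long. O1···H6 is 1.81 Å at the saddle, while N6-H6 comes to 1.03 Å in the transition structure. The angle Ru5-H5-C4 is 143° at the transition state, and at the saddle point the angle N6-H6-O1 comes to 160°. O1-C4 comes to 1.25 Å at the saddle, and Ru5-N6 is 2.18 Å in the transition state. H6 stays on N6, and at the end it holds O1 in an ion pair, and its own move was not followed. Though it is not drawn, at the end H5 is still held by Ru5 as well. No bond lengths are given for the start and the end, as too few were checked.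

And what does the step cost? OrbMol v2 aims to copy ωB97M-V/def2-TZVPD; a small network taught at that level on similar steps corrected the electronic energies. Zero-point energy is not part of the electronic energies, and a hydrogen moves in this step. Energies are gas-phase electronic energy, measured from the first minimum. The computation yields a 7.9 kcal/mol barrier. The barrier is counted from one arrangement and conformer of the partners, and a lower one is not ruled out. The guess for the barrier, 9.0 kcal/mol, came out 1.1 kcal/mol too high. The end lies 3.3 kcal/mol above the start. That leaves 4.6 kcal/mol for the reverse step. On end minus start the forecaster named 4.0 kcal/mol, which is 0.7 kcal/mol too high.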